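`C/[CH:9]=[CH:5]\C.[H]/N=[C:8](\C)[OH:2]`

On each carbon of the double bond, C9 and C5, sit one methyl group and one hydrogen, with the two methyl groups drawn on the same side, and the partner is a small imidic acid whose C8 carries a methyl group, a hydroxyl group through O2 and a double bond to a nitrogen bearing one hydrogen: `C/[CH:9]=[CH:5]\C.[H]/N=[C:8](\C)[OH:2]>>[H]/N=[C:8](\C)[CH:5](C)[CH:9](C)[OH:2]`. The steps of one class all share one pattern of changing bonds between the same elements; in this step a carbon-carbon bond forms, a carbon-oxygen bond forms, a carbon-oxygen bond breaks and a carbon-carbon double bond becomes a single bond; the members are steps that start from two molecules, taken from a public data set and computed anew. In the steps of one class the same bonds change and the same ones share an atom; the members have at most 10 non-hydrogen atoms. The butene is an open chain of four carbons with no heteroatom, and C9 and C5 are its two middle carbons. The imidic acid offers its hydroxyl oxygen O2 and the carbon C8 that holds it. C8-C5 forms, joining the acid carbon to one alkene carbon. O2-C9 forms, joining the oxygen to the other alkene carbon. C8-O2 breaks, and C9-C5 drops to a single bond. At the saddle point C8, O2, C9 and C5 form a ring of four atoms. In the product C5 bears C8 beside its methyl group and hydrogen, C9 bears the hydroxyl group beside its methyl group and hydrogen, and C8 bears its methyl group, the imine nitrogen and C5. Electronic energies in the gas phase, barriers from the separated molecules; both levels on geometries from B3LYP-D3(BJ)/def2-SVP. Between M06-2X/def2-TZVP and ωB97M-V/def2-TZVP this step's barrier moves by -2.6 kcal/mol: from 65.3 kcal/mol to 62.7 kcal/mol. For that change the class's median is -2.8 kcal/mol over 179 steps computed alike; eight of ten lie between -4.1 kcal/mol and -1.7 kcal/mol; this step lies inside that span. For a next step computed alike expect the barrier at ωB97M-V/def2-TZVP within 1.3 kcal/mol of its barrier at M06-2X/def2-TZVP plus the class's median: it held in eight of ten or more of these steps. For this step the sum of 65.3 kcal/mol and the median is 62.5 kcal/mol; the barrier at ωB97M-V/def2-TZVP is 62.7 kcal/mol, 0.2 kcal/mol away, within the allowance; without the median the distance is 2.6 kcal/mol. This step belongs to the 179 steps counted.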